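`C1CC1[N+:8](=[CH2:3])[O-:2].Fc1cc(F)cc([C:6]#[N:5])c1>>Fc1cc(F)cc([C:6]2=[N:5][CH2:3][N:8](C3CC3)[O:2]2)c1`

`C1CC1[N+:8](=[CH2:3])[O-:2].c1coc([C:6]#[N:5])n1>>c1coc([C:6]2=[N:5][CH2:3][N:8](C3CC3)[O:2]2)n1`

One class holds both reactions shown: taken from left to right as drawn, either one is a 1,3-dipolar cycloaddition of a nitrone to a cyano group.

In both the 3,5-difluorophenyl member and the oxazol-2-yl member, the same nitrone stands on the left. Its methylene end C3 is double-bonded to N8, N8 carries the cyclopropyl group and a formal plus charge, and O2 carries a formal minus charge. The partner on the left carries a cyano group, with C6 and N5 joined by a triple bond. On the right, each reaction has a single molecule built on a five-membered ring that runs O2, C6, N5, C3, N8 and back to O2.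

The right-hand side has two bonds that the left-hand side lacks: C3-N5 and O2-C6. These new bonds tie the two molecules of the left-hand side into the ring. C3-N8 drops to a single bond. N5-C6 is a double bond on the right. The formal charges on N8 and O2 are gone on the right.

The one group that is changed sits on C6, an atom whose bonds change, on both sides of each reaction. In the 3,5-difluorophenyl member it is a benzene ring bonded to C6 through one ring carbon, and each fluorine stands on a ring carbon two bonds away from that carbon. In the oxazol-2-yl member it is a five-membered ring with one oxygen and one nitrogen, and the ring carbon between those two atoms is bonded to C6.

Both reaction energies are defined alike: the difference between the separate, relaxed molecules of the two sides, with the left-hand side subtracted; only the medium changes; the reaction energies stay electronic and at B3LYP-D3(BJ)/def2-SVP; the four numbers rest on the structures optimised in the gas phase; two reaction energies within 1.0 kcal/mol of each other are too close to call; otherwise the more negative one is named as the lower.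

The 3,5-difluorophenyl member has a reaction energy of -30.0 kcal/mol in the gas phase, the oxazol-2-yl member one of -28.8 kcal/mol; the 3,5-difluorophenyl member's reaction energy is the lower of the two, by 1.2 kcal/mol.

In a conductor-like polarizable continuum model of acetonitrile the reaction energy of the 3,5-difluorophenyl member is -24.2 kcal/mol and that of the oxazol-2-yl member -25.8 kcal/mol: the oxazol-2-yl member is lower in reaction energy by 1.6 kcal/mol.

The difference, the oxazol-2-yl member's reaction energy less the 3,5-difluorophenyl member's, is what a formal exchange would cost or give: the oxazol-2-yl member's reaction forwards together with the 3,5-difluorophenyl member's backwards.

As the medium changes, the 3,5-difluorophenyl member's reaction energy shifts by +5.8 kcal/mol, the oxazol-2-yl member's by +3.0 kcal/mol; that takes the difference from +1.2 kcal/mol to -1.6 kcal/mol: a change of 2.8 kcal/mol.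

Within the class (48 counted pairs from 43 reactions), by size, reaction energies shift by 5.1 kcal/mol in the median and differences change by 0.7 kcal/mol; eight in ten differences change by no more than 2.6 kcal/mol; of 27 pairs with a lower member in the gas phase, that member is still the lower in the conductor-like model of acetonitrile in 25, the other one in 2, and the call is too close in none; that count includes this pair.

On a further pair from this class, estimate the difference in the conductor-like model of acetonitrile by the one in the gas phase; eight times out of ten the two lie within 2.6 kcal/mol; the lower member stays the lower in 25 of 27 pairs that can be ranked; single reaction energies are shifted at least twice as much, 5.1 kcal/mol against 0.7 kcal/mol in the median; the 2.6 kcal/mol reflects how the differences scatter, not how accurate the continuum model is.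

The rule, applied to this pair, misses by 2.8 kcal/mol, outside the 2.6 kcal/mol allowed; in the gas phase the lower reaction energy belongs to the 3,5-difluorophenyl member, in the conductor-like model of acetonitrile to the oxazol-2-yl member.

How often such an estimate holds was counted on some computed cases of the class; for further cases it may hold less often.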